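The groups around the reacting atoms can be read straight off the drawing: `c1cc(ccc1OC[C@@]12CC[C@@H](O1)C(C)([C@@H]2[CH:5]=[O:7])C)OC.C1CN2[C:2]N(c3c(cc(cc3C)C)C)N=C2C1.CO>>c12CCCn1[c:2]([C@H:5]([C@H]1C([C@H]3CC[C@@]1(O3)COc1ccc(cc1)OC)(C)C)[O-:7])[n+](-c1c(C)cc(C)cc1C)n2.CO`. C5 is an aldehyde carbon, doubly bonded to O7, with one hydrogen, and its remaining neighbour is a ring carbon. That ring carbon stands between a carbon bearing two methyl groups and a carbon bearing both the bridging ring oxygen and the arm that runs through a methylene and an oxygen to the methoxyphenyl group. C2 sits in a five-membered ring between two nitrogens and bears nothing else. One of those nitrogens carries the mesityl group, and the other is shared with a second five-membered ring.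

The change drawn is an addition of an N-heterocyclic carbene to an aldehyde, with methanol beside the oxygen.

Which bonds have to change? Between the two sides, C5-C2 forms and C5-O7 turns into a single bond. In the product, O7 carries a negative formal charge and the triazole ring a positive one. The methanol is drawn unchanged on both sides.

How close do C2 and C5 stand at the transition state, and how close in the product? The computation gives C5-C2 measuring 2.08 Å at the transition state and a C5-C2 distance of 1.53 Å at the end of the path.

GFN2-xTB supplied the bond orders, of Wiberg's kind. How much bonding is there between C5 and C2 in the transition structure, and how much double-bond character remains in C5-O7? The same structure has a bond order of 0.38 for C5-C2 in the transition state beside a bond order of 1.60 for C5-O7.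

What does this step cost? Barriers are counted from the starting minimum, in gas-phase free energy (low modes treated after Grimme, at 298 K and 1 atm); in that minimum the molecules form one complex. The origin of the structures and energies is OrbMol v2 (a neural network potential). The potential approximates ωB97M-V/def2-TZVPD. Every electronic energy includes a correction from a small network trained on similar steps at the potential's target DFT level. For the forward step, the computation yields a barrier that comes to 6.6 kcal/mol. The barrier starts from a single arrangement and conformer of the partners, and a lower one is not ruled out.

And where does the step finish? The two sides differ by an energy of reaction of -3.6 kcal/mol between the minima at either end, the products staying together as one complex. Not drawn is a hydrogen bond at all three points, from a hydroxyl hydrogen of the methanol to O7. The correction enters the electronic energy only, and the thermal terms are the potential's own.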